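As drawn, the diene `[CH2:9]=[CH:7]/[CH:6]=[CH:4]\OC` carries a methoxy group on its terminal carbon C4, while the other terminus, C9, is an unsubstituted methylene end. In the dienophile `O=C/[CH:3]=[CH:2]/Cl` the aldehyde group sits on C3 and the chlorine on C2. The bonds C9-C2 and C4-C3 form, and the product `CO[C@@H]1C=CC[C@@H](Cl)[C@@H]1C=O` is a cyclohexene in which methoxy, aldehyde and chlorine stand on three neighbouring ring carbons. At the saddle point the reacting atoms make up a ring of six, in the exo arrangement with the aldehyde's carbonyl group s-cis to the dienophile's reacting double bond.

The forecaster reasoned that the methoxy group would push the diene's frontier orbital up and that aldehyde and chlorine would pull the dienophile's down. It reasoned that this pairing, joined in the electronically suited orientation, should ease the climb relative to an unsubstituted pair. For the reaction energy the forecaster argued that two pi bonds would be exchanged for two sigma bonds, and that the conjugation given up in both partners should take back only a part of the release.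

A convention comes before any energy: barriers are counted from the separated molecules; unless something else is named they are given in electronic energy, in the gas phase, at ωB97M-V/def2-TZVP//B3LYP-D3(BJ)/def2-SVP. On that footing the saddle point stands for a 19.6 kcal/mol barrier in electronic energy above the separated molecules at ωB97M-V/def2-TZVP//B3LYP-D3(BJ)/def2-SVP in the gas phase. The blind forecast of 21.0 kcal/mol for the barrier in electronic energy above the separated molecules at ωB97M-V/def2-TZVP//B3LYP-D3(BJ)/def2-SVP in the gas phase came out 1.4 kcal/mol too high, which counts as a hit. As to the energy of the whole step, the blind forecast of -36.0 kcal/mol for the reaction energy in electronic energy between the separate, relaxed molecules of the two sides at ωB97M-V/def2-TZVP//B3LYP-D3(BJ)/def2-SVP in the gas phase came out 7.5 kcal/mol too high.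

The same saddle point can be quoted in other kinds of energy. With the vibrational ground level included, going from electronic energy to electronic energy with zero-point energy at B3LYP-D3(BJ)/def2-SVP in the gas phase raises the barrier, counted from the separated molecules, by 1.9 kcal/mol. The enthalpy of activation is the difference in heat content between the saddle point and its reference, thermal terms included. For this system, going from electronic energy to enthalpy at B3LYP-D3(BJ)/def2-SVP in the gas phase moves the barrier, counted from the separated molecules, by 1.0 kcal/mol, which counts as about the same. The free energy is a different matter: with the low modes damped and the standard state set to a concentration, the calculation arrives at a 33.7 kcal/mol barrier in free energy (low modes after Grimme, 1 M) above the separated molecules at ωB97M-V/def2-TZVP//B3LYP-D3(BJ)/def2-SVP in the gas phase.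

There remains the starting point of the count. Taken from the encounter of diene and dienophile, the climb amounts to a 22.3 kcal/mol barrier in electronic energy above the complex of the two partners at ωB97M-V/def2-TZVP//B3LYP-D3(BJ)/def2-SVP in the gas phase.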